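How high is the barrier for `C/[C:8]([N:1]=[N+:5]=[N-:4])=[N:7]\c1cccc(C#N)c1>>C[c:8]1[n:1][n:5][n:4][n:7]1-c1cccc(C#N)c1`, and what does its transition state look like?

Seeing only these structures, the forecaster thought that the lone pair on N7 would attack the azide end atom N4.

As drawn, from left to right, this step is an azide-tetrazole ring closure.

Let us read the drawing together, the way you would at your desk. On the left, C8 carries the methyl group, a chain of three nitrogens beginning at N1, and a double bond to N7. N7 carries a benzene ring, and that ring has a cyano group meta to N7. The chain runs N1, N5, N4, with a formal positive charge on N5 and a formal negative charge on N4. On the right the same atoms stand in a five-membered ring of one carbon and four nitrogens. The one new connection is N7-N4, so that is the bond to watch.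

Now return to the forecaster. The forecaster reasoned that the barrier would come from distortion. Bending the azide and bringing N4 toward N7 should be the main cost. Stabilisation of the new ring should offset part of that cost along the way. The cyano group was thought to withdraw electron density through the benzene ring. That should make the N7 lone pair a weaker nucleophile and should nudge the barrier upward. The methyl group on C8 should help slightly by pushing density toward N1. The forecaster judged these effects together and named a figure for the barrier.

Next came the geometry. At the transition state N7-N4 should be well short of the separation in the open reactant, and it should still be far from its final length. The forecaster reasoned that stabilisation of the ring would develop only as the ring closed, so the transition state should be neither early nor late but central.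

Now we can put energies beside that reasoning. Energies are given in electronic energy at ωB97M-V/def2-TZVP//B3LYP-D3(BJ)/def2-SVP in the gas phase, unless something else is named, and a barrier is counted from the reactant at its lowest located minimum. You may ask what the surroundings do to the climb, so take those figures one at a time. Going from the gas phase to the SMD (solvation model based on density) continuum model of acetonitrile at B3LYP-D3(BJ)/def2-SVP, in electronic energy, lowers the barrier, counted from the reactant at its lowest located minimum, by 1.4 kcal/mol. Going from the gas phase to the SMD (solvation model based on density) continuum model of toluene at B3LYP-D3(BJ)/def2-SVP, in electronic energy, moves the barrier, counted from the reactant at its lowest located minimum, by 1.0 kcal/mol, which counts as about the same. For the height itself, the barrier in electronic energy above the reactant at its lowest located minimum in the gas phase, always with the saddle point and the minima on both sides as optimised at B3LYP-D3(BJ)/def2-SVP, comes to 14.9 kcal/mol at B3LYP-D3(BJ)/def2-SVP, 13.6 kcal/mol at B3LYP/6-31G(d), 15.3 kcal/mol at B3LYP-D3(BJ)/def2-TZVP, 15.9 kcal/mol at ωB97X-D/6-311+G(d,p) and 15.6 kcal/mol at ωB97M-V/def2-TZVP. The blind forecast of 17.0 kcal/mol for the barrier in electronic energy above the reactant at its lowest located minimum at ωB97M-V/def2-TZVP//B3LYP-D3(BJ)/def2-SVP in the gas phase was 1.4 kcal/mol too high, which counts as a hit.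

Comparing the two sides of the step, the calculation arrives at a reaction energy of -15.9 kcal/mol in electronic energy between the separate, relaxed molecules of the two sides at ωB97M-V/def2-TZVP//B3LYP-D3(BJ)/def2-SVP in the gas phase.

The new bond is the next thing to measure. The calculation places N7-N4 at 1.36 Å at the product end of the path. Going back along the path, the optimised structures place N7-N4 at 2.14 Å at the transition state. The forecast of 2.05 Å for N7-N4 was 0.09 Å too short, which counts as a hit.

One more convention is needed before we look inside the bonds. Charges are IAO charges and bond orders are Wiberg bond orders in the IAO basis, at B3LYP-D3(BJ)/def2-SVP. The new bond carries a bond order of 0.34 for N7-N4 at the transition state. Three of the other bonds carry a bond order of 1.17 for C8-N1, a bond order of 1.65 for N7-C8 and a bond order of 2.21 for N5-N4. The atoms at the two ends of the new bond start as N7 with a charge of -0.32 e at the reactant end of the path and N4 with a charge of -0.11 e. They reach N7 with a charge of -0.25 e at the transition state and N4 with a charge of -0.06 e. Along the path the bonds change in one stage. N7-N4 has made 26% of its change in bond order at the transition state. As for the look of the transition state, the blind forecast that the transition state would be central does not hold: the transition state is early.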